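In the step `C[S@@:5](=[O:7])[C@:9](C)(CCCC#N)[CH3:2]>>C[S:5][OH:7].C[C:9](CCCC#N)=[CH2:2]`, which bonds are made and broken, and between which named atoms? As drawn, from left to right, this step is a sulfoxide syn elimination. H2-O7 has to be made, and H2-C2 and C9-S5 have to be broken. The reactant `C[S@@](=O)C(C)(C)CCCC#N` is a sulfoxide. Its S5 carries a methyl group, O7 and C9, and its sulfur-oxygen bond is drawn double. Besides S5, C9 carries C2, a further methyl group and a chain of three methylene groups that ends in a cyano group. C2 is itself a methyl carbon, and H2 is one of its three hydrogens. H2 passes from C2 to O7. S5 leaves C9 and keeps O7 and its methyl group, and the result is `C[S:5][OH:7]`, methanesulfenic acid, in which the sulfur-oxygen bond is drawn single and O7 bears the former H2. C2-C9 rises to a double bond. The other product is the alkene `[CH2:2]=[C:9](C)CCCC#N`, with C2 as its terminal methylene carbon and with the methyl group and the chain on C9. One level serves throughout, B3LYP-D3(BJ)/def2-SVP, and the energies are electronic; the zero of every barrier is the reactant at its lowest located minimum; the geometries are those optimised in the gas phase, and a solvent model enters by single-point energies on them. The barrier of this step is 23.3 kcal/mol in the gas phase, 24.4 kcal/mol in a conductor-like polarizable continuum model of acetonitrile, a shift of +1.1 kcal/mol with the change of medium. In the class as counted, 106 steps, the shift of the barrier has +2.0 kcal/mol as its median and +0.8 kcal/mol to +3.0 kcal/mol as the span of eight in ten; this step, itself counted, lies within that span. As for a further step of this class, the barrier in the gas phase plus 2.0 kcal/mol serves as the estimate of the one in the conductor-like model of acetonitrile, plus or minus 1.2 kcal/mol, the span's greatest distance from the median; the margin is on the shift alone, not on how true the continuum model is; with 1.2 kcal/mol of margin on 2.0 kcal/mol, eight cases of ten share the sign of the shift, while its size runs from +0.8 kcal/mol to +3.0 kcal/mol. For the step at hand, 23.3 kcal/mol plus 2.0 kcal/mol gives 25.3 kcal/mol; the barrier computed in the conductor-like model of acetonitrile is 24.4 kcal/mol; the two lie 0.9 kcal/mol apart, inside the margin; with nothing added the gap would be 1.1 kcal/mol. This step's gas-phase barrier is better taken from ωB97M-V/def2-TZVP, which on the same geometries gives 34.8 kcal/mol.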